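`C/[N+:2]([CH2-:1])=[CH:6]/C#N.CC(=O)[C:7](C)=[CH2:8]`

Two carbon-carbon bonds have to be made in this reaction, C6-C8 and C1-C7, and no bond is broken outright. The first partner, `C/[N+:2]([CH2-:1])=[CH:6]/C#N`, is drawn with a negatively charged methylene carbon, C1, attached to a positively charged nitrogen, N2. N2 carries a methyl group and is drawn with a double bond to C6, the carbon that bears the cyano group. The second partner, `CC(=O)[C:7](C)=[CH2:8]`, is an alkene in which C8 is an unsubstituted methylene end, while C7 carries both a methyl group and an acetyl group. When C6 is joined to C8 and C1 to C7, a ring of five atoms closes, and the result is `CC(=O)[C@:7]1(C)[CH2:1][N:2](C)[C@H:6](C#N)[CH2:8]1`. In this product C7 is a quaternary carbon, and N2 stands in the ring between C1 and C6. As the ring closes, C8-C7 and N2-C6 each drop to a single bond. The path followed here is the exo one, with the enone in its s-trans form.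

The drawn structures leave several things open. Where on the path does the transition state lie? How long are the two new bonds there? Do they change one after the other or side by side? How high is the barrier?

Two conventions are needed to follow the path: the bond orders are of Wiberg's kind, in the IAO basis, and the level is B3LYP-D3(BJ)/def2-SVP in the gas phase and the energies are given in electronic energy, unless something else is named; a barrier is counted from the complex of the two partners.

The place to look at on the way from the reactant end is the top of the energy profile, with attention to the two carbon-carbon contacts that are to close the ring. In the calculation, at 39% of the stretch of the path in which the bonds change the electronic energy at B3LYP-D3(BJ)/def2-SVP in the gas phase is 6.7 kcal/mol above the complex of the two partners, with C6-C8 at 2.35 Å (bond order 0.32), C1-C7 at 2.37 Å (0.27). The climb to this point is a barrier in electronic energy above the complex of the two partners at B3LYP-D3(BJ)/def2-SVP in the gas phase that comes to 6.7 kcal/mol. A single-point energy on the same geometry yields a barrier in electronic energy above the complex of the two partners at ωB97M-V/def2-TZVP//B3LYP-D3(BJ)/def2-SVP in the gas phase that comes to 8.0 kcal/mol.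

What remains is the product side of the summit, where the same two distances and bond orders are read again, along with the energy relative to the complex. Computed for this side, at 75% of the stretch of the path in which the bonds change the electronic energy at B3LYP-D3(BJ)/def2-SVP in the gas phase is 9.0 kcal/mol below the complex of the two partners, with C6-C8 at 1.93 Å (bond order 0.76), C1-C7 at 1.96 Å (0.70).

The two ends of the alkene differ in what they carry, and so do the two ends of the other partner. Which of the two ring-closing bonds sets the pace? On this question of sequence, along the path C6-C8 and C1-C7 change together.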